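I start with the drawing: `C1CC1[N+:3](=[CH2:6])[O-:4].Clc1cccc([C:9]#[CH:1])c1>>Clc1cccc([C:9]2=[CH:1][CH2:6][N:3](C3CC3)[O:4]2)c1`. The cyclopropyl ring sits on N3 of `[CH2:6]=[N+:3]([O-:4])C1CC1`. In the other member a phenyl ring sits on N3 of `[CH2:6]=[N+:3]([O-:4])c1ccccc1`. The partner `[CH:1]#[C:9]c1cccc(Cl)c1` is the same in both, with a chlorinated aryl ring on C9 and a terminal C1. N3 is double-bonded to C6 and carries O4, which has a formal negative charge. Two bonds must form: C6-C1 and O4-C9. That closes a five-membered ring of C9, C1, C6, N3 and O4. So the varied group stands on an atom that gains no new bond, right next to C6 and O4, the two atoms that do.

What will the swap do to the barrier? The forecaster reasoned that the phenyl ring would conjugate with the nitrone in the reactant. It reasoned that this delocalization would be largely given up at the transition state. It thought the phenyl ring would also draw electron density out of the nitrone. The forecaster expected the cyclopropyl group to act as a donor through its bent bonds, with no conjugation to lose. It concluded that the cyclopropyl member would have the lower barrier. It also guessed a size for the gap between the two.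

Unless something else is named, an energy here is an electronic energy at ωB97M-V/def2-TZVP on geometries from B3LYP-D3(BJ)/def2-SVP in the gas phase and a barrier is counted from the separated molecules. The blind forecast that the cyclopropyl member would have the lower barrier does not hold: the barrier in electronic energy above the separated molecules at ωB97M-V/def2-TZVP//B3LYP-D3(BJ)/def2-SVP in the gas phase for the cyclopropyl member, 12.6 kcal/mol, is higher than that for the phenyl member, 9.0 kcal/mol. Then the size of the gap. The blind forecast of 2.5 kcal/mol for the gap by which the cyclopropyl member would lie below the other, both barriers taken in electronic energy above the separated molecules at ωB97M-V/def2-TZVP//B3LYP-D3(BJ)/def2-SVP in the gas phase, came out 6.1 kcal/mol too large. I write the result down once more, from one member to the other: the barrier in electronic energy above the separated molecules at ωB97M-V/def2-TZVP//B3LYP-D3(BJ)/def2-SVP in the gas phase of the cyclopropyl member lies 3.6 kcal/mol above that of the phenyl member.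

Now I look inside each transition state. In both members the reacting atoms form a ring of five atoms there. The bond orders are of Wiberg's kind, in the IAO basis, at B3LYP-D3(BJ)/def2-SVP. I take the cyclopropyl member now and ask about C6-C1 and O4-C9. At the transition state of the cyclopropyl member, C6-C1 is further along than O4-C9. I ask the same of the phenyl member. At the transition state of the phenyl member, C6-C1 is further along than O4-C9. Where on the path do the two saddle points sit? The transition state is early in both members. Next I set the two members side by side, bond by bond. The two members are about the same in the mean share of their change in bond order that the two forming bonds have made, the share of its change in bond order that C6-C1 has made, the share of its change in bond order that O4-C9 has made and the synchronicity, all at the transition state.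

I move on to the end of the step, the two finished five-membered rings. The reaction energy in electronic energy between the separate, relaxed molecules of the two sides at ωB97M-V/def2-TZVP//B3LYP-D3(BJ)/def2-SVP in the gas phase for the cyclopropyl member, -52.6 kcal/mol, is higher than that for the phenyl member, -54.5 kcal/mol. One check remains, back at the barriers, on the level of the geometries. The barrier in electronic energy above the separated molecules at B3LYP-D3(BJ)/def2-SVP in the gas phase for the phenyl member, 3.2 kcal/mol, is lower than that for the cyclopropyl member, 6.7 kcal/mol.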